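Which bonds have to be made and which lose a double bond in `C/[C:1](O)=[CH:4]\N[CH:6]=[O:8]>>C[C:1]1(O)[O:8][CH:6]2N[CH:4]21`, and what stands on each reacting atom?

In this step a carbon-carbon bond forms, a carbon-oxygen bond forms, a carbon-carbon double bond becomes a single bond and a carbon-oxygen double bond becomes a single bond; the steps of its class, steps that start from one molecule, taken from a public data set and computed anew, all share this pattern of bonds between the same elements. The class takes in which changing bonds share an atom and leaves out all else in a structure; in size the members go up to 9 non-hydrogen atoms.

Take the bonds by their labels. C6-C4 and C1-O8 are the two new bonds, C1-C4 drops to a single bond, and C6-O8 drops to a single bond. The reactant is an open chain: a formamide whose nitrogen carries one hydrogen and an enol unit. That nitrogen joins C6 to C4, so the two carbons that bond to each other in this step are linked through it from the start. C1 is the enol carbon that bears a methyl group and a hydroxyl group, and C4 bears one hydrogen and the nitrogen. C6 is the formyl carbon, with one hydrogen and the doubly bonded O8. At the saddle point the reacting atoms C1, C4, C6 and O8 form a ring of four atoms. The product is bicyclic: C6-C4 closes a three-membered ring with the nitrogen, and C1-O8 closes a four-membered ring of C1, O8, C6 and C4, which shares C6-C4 with the three-membered ring. C1 now bears O8 and C4 beside its methyl and hydroxyl groups, and O8 has two single bonds, to C1 and C6.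

Barriers from the minimum at the reactant end of the path, in electronic energy, in the gas phase, on geometries optimised at B3LYP-D3(BJ)/def2-SVP. At B3LYP-D3(BJ)/def2-SVP this step's barrier is 76.3 kcal/mol, at ωB97M-V/def2-TZVP 71.6 kcal/mol: a move by -4.7 kcal/mol. The class's own record, 118 steps computed alike: a median move of -2.7 kcal/mol, eight of ten from -4.7 kcal/mol to -1.2 kcal/mol: this step lies at the lower edge of that span. For a next step computed alike expect the barrier at ωB97M-V/def2-TZVP within 2.0 kcal/mol of its barrier at B3LYP-D3(BJ)/def2-SVP plus the class's median: of the steps counted, eight of ten or more bear that out. With nothing added this step's barriers at B3LYP-D3(BJ)/def2-SVP and at ωB97M-V/def2-TZVP lie 4.7 kcal/mol apart; the class's median added gives a sum of 73.6 kcal/mol, 2.0 kcal/mol away: within the allowance. The 118 steps counted include this step.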